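Student: Which bonds change when this sulfine meets this alkene, and what barrier does the step have?

Tutor: Begin with the groups on the reacting atoms in the reaction as drawn, `CC(C)/[CH:1]=[S+:8]/[O-:7].C/[CH:4]=[CH:2]\C(F)(F)F>>CC(C)[C@H:1]1[S:8][O:7][C@@H:2](C(F)(F)F)[C@H:4]1C`: C1 bears an isopropyl group and one hydrogen, C4 a methyl group and one hydrogen, and C2 a trifluoromethyl group and one hydrogen. As drawn, from left to right, this step is a 1,3-dipolar cycloaddition of a sulfine (a thiocarbonyl oxide) to an alkene. This sulfine has two forms, and this step starts from the one with the larger group on carbon across from the oxygen; its barrier and reaction energy count from that form alone. The sulfine `CC(C)/[CH:1]=[S+:8]/[O-:7]` is a chain of three atoms: C1 is double-bonded to S8, S8 carries a formal positive charge, and O7, singly bonded to S8, carries a formal negative charge. The alkene `C/[CH:4]=[CH:2]\C(F)(F)F` has its double bond between C4 and C2, and it is drawn with the methyl and trifluoromethyl groups cis. Two bonds form: C1-C4 and O7-C2. C1-S8 drops to a single bond, and C4-C2 drops to a single bond. The formal charges on S8 and O7 are gone in the product `CC(C)[C@H:1]1[S:8][O:7][C@@H:2](C(F)(F)F)[C@H:4]1C`, a five-membered ring that reads C1, S8, O7, C2, C4, with stereocentres at C1, C2 and C4.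

The level is B3LYP-D3(BJ)/def2-SVP throughout, and the kind of energy is electronic; nothing was optimised in a solvent model: the gas-phase geometries are kept, and the energy in such a model is computed on them as they are; every barrier is taken from the separated molecules. This step's barrier stands at 8.9 kcal/mol in the gas phase and at 9.9 kcal/mol in a conductor-like polarizable continuum model of toluene: the change of medium shifts the barrier by +1.0 kcal/mol. Across the 492 steps counted in this class, a median shift of +1.3 kcal/mol is found, and a span of +0.7 kcal/mol to +1.9 kcal/mol for eight of ten; this step, itself counted, lies within that span. Where a further step of this class comes in, the class's rule gives that step's barrier in the conductor-like model of toluene as the one in the gas phase plus 1.3 kcal/mol, in most cases within 0.6 kcal/mol, the farthest that the span runs from its median; what the margin covers is the shift's spread among the counted steps, not a model's error. Taking this step as the case, 8.9 kcal/mol plus 1.3 kcal/mol is 10.2 kcal/mol, while the conductor-like model of toluene gives 9.9 kcal/mol; the two lie 0.3 kcal/mol apart, inside the margin; the barrier in the gas phase, left as it is, lies 1.0 kcal/mol from the value computed in the conductor-like model of toluene.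

How often such an estimate holds was counted on some computed cases of the class; for further cases it may hold less often.

The def2-SVP basis is too small for the bonds of oxidised sulfur. This step's gas-phase barrier is better taken from ωB97M-V/def2-TZVP, which on the same geometries gives 21.3 kcal/mol.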